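`CN(C)C(=O)[C:11]1=[CH:4][CH2:1][CH:7]=[C:3](C)[CH2:5]1`

Look at three bonds, H1-H5, H1-C1 and C5-H5, in this reaction: `CN(C)C(=O)[C:11]1=[CH:4][CH2:1][CH:7]=[C:3](C)[CH2:5]1>>CN(C)C(=O)[c:11]1[cH:4][cH:1][cH:7][c:3](C)[cH:5]1.[H][H]`. The step drawn here, read from left to right, is a loss of dihydrogen from a cyclohexa-1,4-diene to an arene. What do you have on the left? You have one six-membered carbon ring with two ring double bonds and two methylene groups. The double bonds are C11-C4 and C7-C3. The methylene carbons are C1 and C5, and they stand opposite each other in the ring. What stands next to C1? You find C4 and C7, each a ring carbon with one hydrogen. And next to C5? You find C3, which carries the methyl group, and C11, which carries the dimethylamide group. What do you have on the right? There are two molecules: a benzene ring with those two groups meta to each other on C3 and C11, and dihydrogen, made of H1 and H5. The new bond is H1-H5, while H1-C1 and C5-H5 are gone. Each of C1 and C5 ends as a ring carbon with one hydrogen. C1-C4, C1-C7, C3-C5 and C5-C11 gain double-bond character, and you see all six ring bonds of the arene drawn alike. Electronic energies in the gas phase are used throughout; only the level of the energy changes: the geometries are those of B3LYP-D3(BJ)/def2-SVP; by reaction energy is meant the difference between the separate, relaxed molecules of the two sides. At B3LYP-D3(BJ)/def2-SVP this step's reaction energy is 0.7 kcal/mol; at ωB97M-V/def2-TZVP it is 3.1 kcal/mol, a shift of +2.4 kcal/mol. Among the 117 steps counted for this class, the shift has a median of +2.7 kcal/mol, eight of ten from +2.3 kcal/mol to +3.5 kcal/mol; this step, one of those counted, lies inside that span. For a further step in this class, add 2.7 kcal/mol to the value at B3LYP-D3(BJ)/def2-SVP, and the result estimates its reaction energy at ωB97M-V/def2-TZVP, with a margin of 0.8 kcal/mol, that span's farthest reach from its median; what the margin covers is the shift's spread among the counted steps, not the error of either level. For this step the rule yields 0.7 kcal/mol plus 2.7 kcal/mol, that is 3.4 kcal/mol; at ωB97M-V/def2-TZVP the calculation gives 3.1 kcal/mol, 0.3 kcal/mol away, inside the margin.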